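Start at the reactant end of the path, with nothing yet changed: a small ring of four atoms, three carbons and one nitrogen, carrying one methyl group. The whole step is drawn as `C[C@H:7]1[CH2:3][CH:8]=[N:2]1>>C/[CH:7]=[N:2]/[CH:8]=[CH2:3]`. As drawn, from left to right, this step is a four-electron ring opening of a 1-azetine.

Walk round the ring as drawn. N2 is double-bonded to C8 and single-bonded to C7. C8 carries one hydrogen and is joined by a single bond to C3. C3 is a ring methylene with two hydrogens, and its single bond to C7 closes the ring. C7 is the one substituted carbon: it bears a hydrogen and the methyl group, and it is the stereocentre of the molecule, drawn with a defined configuration. N2 carries nothing beyond its two ring bonds. The methyl group is the only substituent in the molecule, and it stands directly on one end of the bond that is going to break.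

Now read the product with the same labels. C3-C7 breaks. That is the one bond lost outright, and no bond forms between atoms that were unbonded in the reactant. The other three ring bonds stay in place and change their order. C3-C8 rises to a double bond. N2-C7 rises to a double bond. C8-N2 drops to a single bond.

The ring is gone, and what remains is an open chain of five non-hydrogen atoms, running from the methyl carbon through C7, N2 and C8 to C3. Its two double bonds are joined through the single bond between N2 and C8. Reactant and product are isomers, and the labels show every hydrogen staying on its own carbon: C3 keeps two and ends as a methylene end, C8 keeps one, and C7 keeps one beside the methyl group. C7 is a stereocentre no longer, with the hydrogen, the methyl carbon and N2 as its three neighbours. The product is drawn with a defined geometry at its carbon-nitrogen double bond: the methyl group and C8 stand on opposite sides of it.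

At B3LYP-D3(BJ)/def2-SVP in the gas phase: electronic energies, counted from the minimum at the reactant end of the path; a bond's progress is the share made of its change in Wiberg bond order between the path's two ends. 31.3 kcal/mol up to the saddle point, -9.1 kcal/mol from end to end of the path. The saddle point in numbers: C3-C7 2.11 Å (bond order 0.58). At the saddle point the breaking bond has come 43% of its way; its class, 284 steps computed alike, has a median of 46%, with eight of ten from 44% to 50%: this step lies at the lower edge of that span, within a point of its end. Cut in two at their median reaction energy, -6.2 kcal/mol, these steps part so: the more downhill half has its saddle points at a median of 45%, the other half at 47%: in this class the bonds have come less far at the saddle points of the more downhill steps; this step is of the more downhill half. Three classes computed alike, in the order of their median reaction energies, each with that median and with the median of how far the bonds have come at its saddle points: a diimide reduction of an alkene, 222 steps: -71.4 kcal/mol, 21%; a 4 pi electrocyclic ring closure of a pentadienyl cation, 43 steps: -19.5 kcal/mol, 29%; this step's class, 284 steps: -6.2 kcal/mol, 46%. A next step of this step's class has 4 points to allow for around the class's median: eight of ten or more of its steps keep within that; less far the more downhill that next step is.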